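At the reactant end of the path there are two molecules, and every bond is still as drawn. The reaction, with labels on the reacting atoms, is `CC(=O)[C:9](C)=[N+:7]=[N-:5].COC(=O)C[C:2]#[CH:1]>>COC(=O)C[C:2]1=[CH:1][C@:9](C)(C(C)=O)[N:7]=[N:5]1`. The step drawn here, read from left to right, is a 1,3-dipolar cycloaddition of a diazo compound to an alkyne.

Start with the diazo compound. C9 carries a methyl group and an acetyl group and is joined to N7, which is joined to the terminal N5. N7 bears the formal positive charge and N5 the formal negative one. The alkyne has its hydrogen on the terminal carbon C1, and C2 carries a methylene group that leads on to the methyl ester.

Two bonds form, C9-C1 and N5-C2. The chain C9, N7, N5 thereby joins the pair C1, C2, so a ring of five atoms closes. C9-N7 drops to a single bond in the drawing, and C1-C2, a triple bond on the left, is a double bond on the right. C9 is, on the right, a ring carbon with four single bonds, holding the methyl group and the acetyl group, and it is a stereocentre as drawn. The formal charges on N7 and N5 are gone on the right.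

Energies and bond orders now enter. Here the level is B3LYP-D3(BJ)/def2-SVP in the gas phase, energies are told in electronic energy and a barrier is measured from the complex of the two partners, save where something else is named. The charges are IAO charges and the bond orders are of Wiberg's kind, in the IAO basis.

The atoms to watch are the two pairs of the new bonds, C9 with C1 and N5 with C2. How far apart are they at the opening of the stretch in which the bonds change? At 1% of the stretch of the path in which the bonds change, the electronic energy at B3LYP-D3(BJ)/def2-SVP in the gas phase is 10.5 kcal/mol above the complex of the two partners, with C9-C1 at 2.56 Å (bond order 0.06), N5-C2 at 2.59 Å (0.05).

How high is the pass that leads from the two molecules to the ring of C9, N7, N5, C2 and C1? The calculation gives a 20.0 kcal/mol barrier at B3LYP-D3(BJ)/def2-SVP in the gas phase, in electronic energy, above the complex of the two partners. Beside it stands a 21.1 kcal/mol barrier at ωB97M-V/def2-TZVP//B3LYP-D3(BJ)/def2-SVP in the gas phase, in electronic energy, above the complex of the two partners.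

Where does the transition state lie on the stretch? The transition state comes at 33% of the stretch of the path in which the bonds change.

How far have the two forming bonds come there in bond order? The two forming bonds have made 28% of their change in bond order at the transition state, on average: by that measure (under 40% early, over 60% late) it is early; where it lies on the way, in per cent of the stretch, is another measure. The path runs in one stage.

Now back to C9-C1 and N5-C2. How long are these two bonds near the close of the stretch, and what bond orders do they carry? At 96% of the stretch of the path in which the bonds change, the electronic energy at B3LYP-D3(BJ)/def2-SVP in the gas phase is 31.8 kcal/mol below the complex of the two partners, with C9-C1 at 1.56 Å (bond order 0.97), N5-C2 at 1.56 Å (0.98). The path goes on beyond the point at 96% of that stretch: the energy there is still 8.1 kcal/mol above the minimum at the product end of the path. The step has a reaction energy of -39.9 kcal/mol at B3LYP-D3(BJ)/def2-SVP in the gas phase, in electronic energy, between the minima at the two ends of the path.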